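Which bonds change in `C[B:7](C)[CH2:8]/[CH:3]=[CH:9]/c1cccnc1>>C[B:7](C)[C@H:9](c1cccnc1)[CH:3]=[CH2:8]`, and what barrier does the calculation give for this step? In the reactant, the boron atom B7 carries two methyl groups and one carbon chain, and it has no fourth substituent. The chain starts at C8, a methylene carbon bound to B7 and to C3. C3 bears one hydrogen and is joined by a double bond to C9. C9 bears one hydrogen and a pyridine ring, attached through a ring carbon that has one carbon between it and the ring nitrogen. The double bond is drawn trans, with C8 and the ring on opposite sides. The pyridine ring has six members, five carbons and one nitrogen, and its nitrogen bears no substituent. The molecule is neutral and carries no formal charge on any atom. As drawn, from left to right, this step is a 1,3-borotropic shift of an allylboron compound. The boron atom leaves one end of the chain of C8, C3 and C9 and arrives at the other end. B7-C8 breaks and B7-C9 forms. In the same step, C8-C3 rises to a double bond and C3-C9 drops to a single bond. The two methyl groups stay on B7, and the pyridine ring stays on C9. No hydrogen moves between atoms: C8 keeps two, C3 one and C9 one. In the product, C8 is the methylene end of the new double bond to C3, and C9 now bears B7, C3, the pyridine ring and one hydrogen. C9 is a stereocentre, drawn with one defined configuration. Electronic energies in the gas phase, barriers from the reactant at its lowest located minimum; both levels on geometries from B3LYP-D3(BJ)/def2-SVP. +1.6 kcal/mol: by so much this step's barrier moves from B3LYP-D3(BJ)/def2-SVP, 16.5 kcal/mol, to B3LYP-D3(BJ)/def2-TZVP, 18.1 kcal/mol. The 131 steps of its class computed alike show +2.1 kcal/mol in the median for that change, eight of ten between +1.6 kcal/mol and +3.0 kcal/mol: this step lies at the lower edge of that span. The barrier at B3LYP-D3(BJ)/def2-SVP with the class's median added came within 0.9 kcal/mol of the barrier at B3LYP-D3(BJ)/def2-TZVP in eight of ten or more of these steps: allow for as much on a next step of the class. For this step the sum is 18.6 kcal/mol and the barrier at B3LYP-D3(BJ)/def2-TZVP 18.1 kcal/mol: 0.5 kcal/mol apart, within the allowance; with nothing added the two barriers lie 1.6 kcal/mol apart; this step is itself among the 131 steps counted.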